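`CCC(=O)[C@H:6]1[CH2:4][C:7](C(F)(F)F)=[N:3]1>>CCC(=O)/[CH:6]=[N:3]/[C:7](C(F)(F)F)=[CH2:4]`

`Fc1ccc([C@@H:6]2[CH2:4][C:7](C(F)(F)F)=[N:3]2)cc1>>Fc1ccc(/[CH:6]=[N:3]/[C:7](C(F)(F)F)=[CH2:4])cc1`

One class holds both reactions shown: taken from left to right as drawn, either one is a four-electron ring opening of a 1-azetine.

One thing separates these two drawings: the group on C6, which is a propanoyl group in the propanoyl member and a 4-fluorophenyl group in the 4-fluorophenyl member. In the propanoyl member, C6 carries the group through its carbonyl carbon. In the 4-fluorophenyl member, C6 carries it through a carbon of the benzene ring, with the fluorine at the para position.

On the left-hand side of each reaction stands a four-membered ring of C6, C4, C7 and N3. C4 is a methylene carbon, C7 carries the trifluoromethyl group, and N3 is double-bonded to C7 and single-bonded to C6. On the right-hand side stands an open chain running C6, N3, C7, C4, with a methylene end at C4.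

The bond changes are the same for both members. C4-C6 breaks, and the ring is gone with it. C4-C7 rises to a double bond. N3-C6 rises to a double bond. C7-N3 drops to a single bond.

The varied group sits directly on C6, an atom whose bonds change, on both sides of the arrow. On the left it hangs on a ring carbon. On the right it hangs on the carbon of the new N3-C6 double bond, at the chain end opposite C4.

For both members the reaction energy is taken between the reactant and the product, each at its lowest located minimum, right-hand side less left-hand side; lower means further towards the negative; at 1.0 kcal/mol or less apart, two reaction energies are too close to call; only the kind of energy changes; level and medium stay B3LYP-D3(BJ)/def2-SVP and the gas phase; structures are not part of the comparison: reactants and products are those of B3LYP-D3(BJ)/def2-SVP, and so are the harmonic frequencies; each free energy is that of ideal gases at 1 atm and 298.15 K.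

Taken in electronic energy, the reaction energy is -10.0 kcal/mol in the propanoyl member's case and -15.5 kcal/mol in the 4-fluorophenyl member's; the 4-fluorophenyl member's reaction energy is the lower of the two, by 5.5 kcal/mol.

In free energy the propanoyl member shows a reaction energy of -10.4 kcal/mol, the 4-fluorophenyl member one of -15.6 kcal/mol, so that the 4-fluorophenyl member lies 5.2 kcal/mol lower.

Run the 4-fluorophenyl member's reaction forwards and the propanoyl member's backwards, on paper: the energy of that exchange is the 4-fluorophenyl member's reaction energy less the propanoyl member's.

As the kind of energy changes, the propanoyl member's reaction energy shifts by -0.4 kcal/mol, the 4-fluorophenyl member's by -0.1 kcal/mol; the difference was -5.5 kcal/mol and becomes -5.2 kcal/mol: a change of 0.3 kcal/mol.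

For 313 pairs from 264 reactions of the class, by size, reaction energies shift by 1.5 kcal/mol in the median and differences change by 0.4 kcal/mol; eight in ten differences change by no more than 1.0 kcal/mol; a lower member can be named in electronic energy in 232 pairs: in free energy the same member is lower in 198, the other in none, and the call is too close in 34; that count includes this pair.

Given a further pair from this class, no correction is applied: the difference in electronic energy is taken over in free energy, and eight times out of ten that misses by 1.0 kcal/mol or less; of the 232 ranked pairs the ranking survives in 198; one reaction energy alone shifts by 1.5 kcal/mol in the median, at least double the 0.4 kcal/mol of a difference; the counts compare one setting with the other and give no verdict on the harmonic treatment.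

For this pair the rule is off by 0.3 kcal/mol, a miss within the 1.0 kcal/mol that covers eight pairs in ten; the ranking is the same both times: the 4-fluorophenyl member lies lower in electronic energy and in free energy.

How often such an estimate holds was counted on some computed cases of the class; for further cases it may hold less often.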